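Which groups sit at the reacting atoms? In the six-membered ring of `O=[S@:4]1[O:7][CH2:1][CH:5]=[CH:6][C@@H:8]1c1ccccn1`, C8 carries the pyridyl group and is bonded to the sulfinyl sulfur S4. That sulfur also bears an exocyclic oxygen and the ring oxygen O7, and O7 is bonded to the methylene carbon C1. C5 and C6 share the ring's double bond, with C6 bonded to C8 and C5 bonded to C1.

With these labels, the step to follow is `O=[S@:4]1[O:7][CH2:1][CH:5]=[CH:6][C@@H:8]1c1ccccn1>>O=[S:4]=[O:7].c1ccc(/[CH:8]=[CH:6]\[CH:5]=[CH2:1])nc1`.

The step drawn here, read from left to right, is a retro-hetero-Diels-Alder loss of sulfur dioxide from a sultine to a diene.

Which bonds change? Two bonds break, C8-S4 and C1-O7. In the drawn products C6-C5 drops to a single bond, while C8-C6 and C5-C1 each rise to a double bond. O7-S4 also rises to a double bond in the sulfur dioxide that leaves.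

What might one expect from these structures? The forecaster reasoned that the weak carbon-sulfur bond and the pyridyl conjugation in the product diene would both lower the barrier. The loss of two sigma bonds would be set against a new sulfur-oxygen double bond and a conjugated aryl diene. That balance should leave the electronic energy change uphill.

How high is the saddle point? Unless something else is named, an energy here is an electronic energy at ωB97M-V/def2-TZVP on geometries from B3LYP-D3(BJ)/def2-SVP in the gas phase, and a barrier is counted from the reactant at its lowest located minimum. The calculation gives the step a barrier of 28.6 kcal/mol in electronic energy above the reactant at its lowest located minimum at ωB97M-V/def2-TZVP//B3LYP-D3(BJ)/def2-SVP in the gas phase. The blind forecast of 21.0 kcal/mol for the barrier in electronic energy above the reactant at its lowest located minimum at ωB97M-V/def2-TZVP//B3LYP-D3(BJ)/def2-SVP in the gas phase came out 7.6 kcal/mol too low.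

What becomes of that number as the kind of energy changes? Zero-point energy comes first, and the step then shows a barrier of 26.9 kcal/mol in electronic energy with zero-point energy above the reactant at its lowest located minimum at ωB97M-V/def2-TZVP//B3LYP-D3(BJ)/def2-SVP in the gas phase. The next kind of energy brings a barrier of 27.0 kcal/mol in enthalpy above the reactant at its lowest located minimum at ωB97M-V/def2-TZVP//B3LYP-D3(BJ)/def2-SVP in the gas phase.

The free energy of activation is the free energy of the saddle point minus that of the reactant. For this quantity the step has a barrier of 27.1 kcal/mol in free energy (harmonic, 1 atm) above the reactant at its lowest located minimum at ωB97M-V/def2-TZVP//B3LYP-D3(BJ)/def2-SVP in the gas phase. Going from electronic energy to free energy (harmonic, 1 atm) at B3LYP-D3(BJ)/def2-SVP in the gas phase lowers the barrier, counted from the reactant at its lowest located minimum, by 1.5 kcal/mol. Changing the standard state gives a barrier of 27.1 kcal/mol in free energy (harmonic, 1 M) above the reactant at its lowest located minimum at ωB97M-V/def2-TZVP//B3LYP-D3(BJ)/def2-SVP in the gas phase. A different treatment of the low modes brings a barrier of 26.8 kcal/mol in free energy (low modes after Grimme, 1 atm) above the reactant at its lowest located minimum at ωB97M-V/def2-TZVP//B3LYP-D3(BJ)/def2-SVP in the gas phase. With that treatment and the other standard state, the figure is a barrier of 26.8 kcal/mol in free energy (low modes after Grimme, 1 M) above the reactant at its lowest located minimum at ωB97M-V/def2-TZVP//B3LYP-D3(BJ)/def2-SVP in the gas phase.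

Where does the step lead?

The path ends with a reaction energy in electronic energy between the minima at the two ends of the path at ωB97M-V/def2-TZVP//B3LYP-D3(BJ)/def2-SVP in the gas phase that comes to 6.9 kcal/mol.

A second figure is a reaction energy in electronic energy between the minima at the two ends of the path at B3LYP-D3(BJ)/def2-SVP in the gas phase that comes to 9.5 kcal/mol.

A third figure is a reaction energy in electronic energy between the separate, relaxed molecules of the two sides at ωB97M-V/def2-TZVP//B3LYP-D3(BJ)/def2-SVP in the gas phase that comes to 8.3 kcal/mol.

On the energy of the whole step, the blind forecast of 6.0 kcal/mol for the reaction energy in electronic energy between the separate, relaxed molecules of the two sides at ωB97M-V/def2-TZVP//B3LYP-D3(BJ)/def2-SVP in the gas phase came out 2.3 kcal/mol too low.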